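Student: In this step a propyl carbamate falls apart into cyclopropane and carbamic acid; which bonds go when, and how high is the climb?

Tutor: Start with what the drawing tells you. The reactant is `N[C:10](=[O:8])[O:3][CH2:7]C[CH3:5]`. C7 is the carbon of the propyl chain that carries the ester oxygen O3, and it also carries H7. O3 is joined to the carbamate carbon C10, which bears the amino group and the carbonyl oxygen O8. At the other end of the chain sits the methyl carbon C5 with H5, and one methylene carbon separates C5 from C7. The products are `C1[CH2:5][CH2:7]1` and `N[C:10]([OH:8])=[O:3]`.

Now read off what must happen. C7-O3 breaks and C7-H7 breaks, both at the same carbon. O8-H7 forms, so the hydrogen ends on what was the carbonyl oxygen. C5-H5 breaks, C7-H5 forms, and C5-C7 forms as the new bond that makes a ring of three carbons.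

From the structures alone, a forecaster reasoned that C7 would give up H7 and O3 in one elimination, with H7 passing to O8. It expected this to leave a divalent carbon at C7. The forecaster thought that only then would this carbon insert into the bond between C5 and H5, so that the break at O3 should come before H5 arrives at C7. It expected one saddle point belonging to the elimination, with the insertion running afterwards and giving the path two stages. The forecaster judged that the saddle point should lie at a central position, since the divalent carbon would be costly and the ring closure would give energy back. It also expected a very costly climb, because a divalent carbon would have to be made from a primary one.

Two conventions, then we walk the path. On energies, unless something else is named, an energy here is an electronic energy at B3LYP-D3(BJ)/def2-SVP in the gas phase, and a barrier is counted from the minimum at the reactant end of the path. On bonds, the bond orders are of Wiberg's kind, in the IAO basis.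

Look at the carbamate end of the molecule at the start of the stretch, and ask where O3 and H7 stand relative to C7. In the calculation, 1% into the stretch of the path in which the bonds change, the electronic energy at B3LYP-D3(BJ)/def2-SVP in the gas phase stands at 38.0 kcal/mol above the minimum at the reactant end of the path; O8-H7 is 1.83 Å long (bond order 0.04), C7-H5 is 2.44 Å long (0.01), C5-C7 is 2.46 Å long (0.03), C7-H7 is 1.09 Å long (0.89), C5-H5 is 1.10 Å long (0.96), C7-O3 is 1.86 Å long (0.74).

What to watch next is the chain: where H5 stands between C5 and C7, and how close the two carbons have come, at the top of the profile. There, 74% into that stretch the energy stands at 83.7 kcal/mol; O8-H7 is 1.03 Å long (bond order 0.65), C7-H5 is 1.40 Å long (0.37), C5-C7 is 1.85 Å long (0.46), C7-H7 is 1.73 Å long (0.22), C5-H5 is 1.24 Å long (0.55), C7-O3 is 2.72 Å long (0.04).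

Where is the saddle point on this stretch? According to the calculation, the transition state lies at 73% of the stretch of the path in which the bonds change. On its position: the blind forecast that the transition state would be central does not hold: judged by how far the bond changes have come, the transition state is late.

Do the bonds change as one group or as several? For the leaving oxygen, C7-O3 is half changed at 32% of the stretch of the path in which the bonds change, and for the hydrogen arriving at C7, C7-H5 is half changed at 78% of that stretch. On the sequence: the blind forecast that C7-O3 would change before C7-H5 along the path holds: along the path C7-O3 changes before C7-H5. Within the chain, along the path C5-C7 and C5-H5 change together. For the hydrogen taken up by O8, along the path C5-C7 lags behind O8-H7. On the shape of the path: the blind forecast that the path would run in two stages does not hold: the path has a single stage.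

Now the height. The calculation gives an 83.7 kcal/mol barrier in electronic energy above the minimum at the reactant end of the path at B3LYP-D3(BJ)/def2-SVP in the gas phase. On the same geometries it gives an 80.6 kcal/mol barrier in electronic energy above the minimum at the reactant end of the path at ωB97M-V/def2-TZVP//B3LYP-D3(BJ)/def2-SVP in the gas phase. On the height: the blind forecast of 95.0 kcal/mol for the barrier in electronic energy above the minimum at the reactant end of the path at B3LYP-D3(BJ)/def2-SVP in the gas phase came out 11.3 kcal/mol too high.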